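I take the drawing as it stands. The step is `C[C:9]#[N+:2][N-:7]/[C:8](C)=[N:1]/c1cccc(F)c1>>C[c:9]1[n:2][n:7][c:8](C)[n:1]1-c1cccc(F)c1`. I read the left side atom by atom. C9 carries a methyl group and a triple bond to N2. N2 bears the formal positive charge. N7, next to it, bears the formal negative charge. N7 is bonded to C8. C8 carries the second methyl group and a double bond to N1. N1 carries a fluorophenyl ring, with the fluorine meta to the nitrogen. The open chain ends at C9 on one side and at N1 on the other. Those are the two atoms that must meet.

Now the right side. It holds a five-membered ring with three nitrogens and two carbons. It carries no formal charges. C9 is now bonded to N2 and N1. C8 is bonded to N7 and N1. N1 is bonded to C9, C8 and the fluorophenyl ring. N2 and N7 stand side by side in the ring. Each methyl group stays on its own carbon.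

The step drawn here, read from left to right, is a ring closure of an N-imidoyl nitrile imine to a 4H-1,2,4-triazole.

I will speak of bonds by their order, so I fix the term now. By bond order is meant the Wiberg bond order in the IAO basis, by charge the IAO charge. C9-N1 is the one bond drawn as new, and it closes the ring. No bond is drawn as breaking. N7-C8 gains double-bond character. C8-N1 drops to a single bond, and C9-N2 drops from a triple to a double bond.

I fix the energy convention too. What follows is electronic energy at B3LYP-D3(BJ)/def2-SVP in the gas phase wherever nothing else is named, with each barrier counted from the minimum at the reactant end of the path. Then I walk the path from left to right, one question at a time.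

I start with C9 and N1. 1% into the stretch of the path in which the bonds change, the electronic energy at B3LYP-D3(BJ)/def2-SVP in the gas phase stands at 4.9 kcal/mol above the minimum at the reactant end of the path; C9-N1 is 2.60 Å long (bond order 0.11).

How high is the barrier? The calculation gives a barrier in electronic energy above the minimum at the reactant end of the path at B3LYP-D3(BJ)/def2-SVP in the gas phase that comes to 5.2 kcal/mol. Beside it stands a barrier in electronic energy above the minimum at the reactant end of the path at ωB97M-V/def2-TZVP//B3LYP-D3(BJ)/def2-SVP in the gas phase that comes to 4.1 kcal/mol.

Where does the transition state lie? The transition state lies at 14% of the stretch of the path in which the bonds change. Judged by how far the bond changes have come, the transition state is early. The path runs in one stage.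

Where on the path does C9-N1 reach the midpoint of its change? C9-N1 is half changed at 55% of the stretch of the path in which the bonds change.

I turn to C9 and N1 once more. 99% into the stretch of the path in which the bonds change, the electronic energy at B3LYP-D3(BJ)/def2-SVP in the gas phase stands at 33.1 kcal/mol below the minimum at the reactant end of the path; C9-N1 is 1.48 Å long (bond order 1.10). The point at 99% of that stretch is not the path's end: its energy stands 17.4 kcal/mol above the minimum at the product end of the path. The whole step comes with a -50.5 kcal/mol reaction energy in electronic energy between the minima at the two ends of the path at B3LYP-D3(BJ)/def2-SVP in the gas phase. B3LYP-D3(BJ)/def2-SVP puts this step's reaction energy too high: on the same geometries ωB97M-V/def2-TZVP gives -57.7 kcal/mol.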